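`C[N-:6][N+:5]#[C:4]C(F)(F)F.CO[C:8]#[CH:9]`

The ring of atoms in which the bonds change has five members at the saddle point, N6, N5, C4, C9 and C8, and the step that closes it is drawn as `C[N-:6][N+:5]#[C:4]C(F)(F)F.CO[C:8]#[CH:9]>>CO[c:8]1[n:6](C)[n:5][c:4](C(F)(F)F)[cH:9]1`. As drawn, from left to right, this step is a 1,3-dipolar cycloaddition of a nitrile imine to an alkyne.

What are the two molecules? The first, `C[N-:6][N+:5]#[C:4]C(F)(F)F`, is an open chain of three reacting atoms. N6 bears a methyl group and the formal negative charge. N5, bonded to N6, bears the formal positive charge and is joined by a triple bond to C4. C4 bears a trifluoromethyl group. The second, `CO[C:8]#[CH:9]`, is a terminal alkyne: C8 and C9 are joined by a triple bond, C8 bears a methoxy group through its oxygen, and C9 bears one hydrogen.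

Which new bonds join them? Two bonds form, and each runs from an end of the chain N6, N5, C4 to an end of the alkyne. C4-C9 forms between the carbon with the trifluoromethyl group and the carbon with the hydrogen. N6-C8 forms between the nitrogen with the methyl group and the carbon with the methoxy group.

What becomes of the bonds already there? As drawn, none of them breaks. C4-N5 and C9-C8 are drawn as triple bonds on the left of the arrow, and both stand as ring bonds in the product. N5-N6 links the two nitrogens on both sides of the arrow.

What does the product carry, and where? The product `CO[c:8]1[n:6](C)[n:5][c:4](C(F)(F)F)[cH:9]1` is a five-membered ring of three carbons and two adjacent nitrogens. Going round it from N6, the methyl group sits on N6, and N5 bears no group. C4 then bears the trifluoromethyl group, C9 its hydrogen, and C8 the methoxy group. C8 is bonded to N6, which places the methoxy group and the methyl group on neighbouring ring atoms. C9 lies between the two ring carbons that bear groups.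

A bond's progress is the share made of its change in Wiberg bond order from end to end of the path; the energies, electronic, in the gas phase, at B3LYP-D3(BJ)/def2-SVP, count from the complex of the two partners. 10.0 kcal/mol is the barrier, -118.9 kcal/mol the reaction energy. The saddle point has C4-C9 at 2.44 Å (bond order 0.18) and N6-C8 at 2.38 Å (bond order 0.16).

13%: so far, on the mean, the two forming bonds have come at the saddle point; over 149 steps of the class, computed alike, the median is 15%, and the middle eight tenths run from 13% to 17%: this step lies at the lower edge of that span. Up to a reaction energy of -107.9 kcal/mol, their median, these steps make up the more downhill half, with saddle points at a median of 14%; the other half at 16%: in this class the two halves do not part clearly; this step is of the more downhill half. The 87 classes computed alike, cut in three by their median reaction energies: in the most downhill third (-107.9 kcal/mol to -31.5 kcal/mol) the classes' saddle points lie at a median of 27%, in the middle third at 39%, in the third at the uphill end (-9.5 kcal/mol to +39.7 kcal/mol) at 51%; this step's class, at -107.9 kcal/mol, is of the first third; for related steps textbooks know this direction, the more downhill the earlier the saddle point, as the Hammond postulate.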